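`[CH2:2]1[CH2:6][N:4]([C:5](=[S:8])SCc2ccccc2)[CH2:7][CH2:1][N:10]1[C:3]([S:9]C(=S)N(C)C)=S`

Beside the moving part stand thiocarbonyl carbons on both ring nitrogens: C5 on N4 and C3 on N10. C5 carries S8 and a sulfur bearing a benzyl group, while C3 carries a thione sulfur and S9, which leads on to a second thiocarbonyl carbon with a dimethylamino group. The molecule is `[CH2:2]1[CH2:6][N:4]([C:5](=[S:8])SCc2ccccc2)[CH2:7][CH2:1][N:10]1[C:3]([S:9]C(=S)N(C)C)=S`. The moving part is the ring C1-C7-N4-C6-C2-N10. The step is a piperazine ring moving out of its chair. Start and end are drawn alike, with every bond kept. Both energies and geometries come from OrbMol v2, which is a neural network potential.

The forecaster began at the ring nitrogens, reasoning that N4 and N10 each shared electron density with a carbon-sulfur double bond and stayed almost planar, which made the ring resemble a cyclohexane with flattened positions and made torsion about its nitrogen bonds somewhat cheaper. Against that, the forecaster weighed the sulfur atoms on C3 and C5, which the planar units pushed towards the methylene groups C1, C2, C6 and C7. The forecaster saw those methylene pairs eclipsing on the way to the top of the barrier, tightening the contacts, and judged twisting about N4-C5 or N10-C3 too costly, leaving the ring to deform around both units. That, in the forecaster's view, brought the barrier back to about the usual value for such a ring, or a little above it. The forecaster took the boat-like form to keep the conjugation at both nitrogens while adding torsional strain and bringing the groups on N4 and N10 closer across the ring. The flattened nitrogens, the forecaster thought, eased this and placed the end somewhat less far above the chair than in cyclohexane. The forecaster set aside the benzyl and dimethylamino ends as remote.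

The potential approximates ωB97M-V with def2-TZVPD. From the chair the ring passes to a boat-like form. The scale is gas-phase electronic energy, from the starting minimum. The ring crosses a 4.1 kcal/mol barrier. The path started from a single initial conformer. The guess for the barrier, 11.0 kcal/mol, ended up 6.9 kcal/mol too high. At the top of the barrier the departure from flat about C3-N10 comes to about 5°. At the top of the barrier the twist about N4-C5 (zero when flat) comes to about 0°. The end lies 1.6 kcal/mol above the start. The boat-like form sits behind a return barrier of 2.5 kcal/mol. The guess of 4.5 kcal/mol for end minus start ended up 2.9 kcal/mol too high. This is the first leg of a ring inversion; the way on to the other chair was not computed.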